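The molecule is drawn as `[CH2:2]1CC[C@@H](Nc2nc(-n3cc(C)nc3-c3ccccc3)ccn2)[CH2:1][N:3]1[C:6]([c:4]1nccs1)=[O:5]`. From the methyl group at one end, the walk enters an imidazole ring, whose carbon between its nitrogens carries a phenyl group and whose substituted nitrogen carries a pyrimidine ring. That pyrimidine holds, on its carbon between its nitrogens, an amino link to a stereogenic carbon of a piperidine ring. This ring carbon is bonded to C1, C1 is bonded to the ring nitrogen N3, and C2 lies on the other side of N3. N3 bears the acyl carbon C6, which holds the oxygen O5 and the thiazole carbon C4, the atom between that ring's nitrogen and sulfur. The moving part is the bond C6-N3. The motion is a turn around the bond from carbon to nitrogen of a tertiary amide. The labels of the drawing serve throughout. OrbMol v2 (a neural network potential) gave the structures and energies.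

The forecaster was given a note on the starting form, the drawing and the kind of step, and no number. It traced the partial double-bond character of C6-N3 to the nitrogen lone pair feeding the carbonyl, a donation the rotation had to break. It reasoned that the electron-poor thiazole withdrew charge from C6 and strengthened that donation, lifting the barrier somewhat above that of a simple benzoyl piperidine. Against this it set the crowding at the outset, where C1 pressed on the thiazole, and the freedom of that ring at the top to lie flat and conjugate fully with the carbonyl, which recovered some energy. With nothing around the isolated molecule to stabilise its polar form at the outset, it placed the barrier below the usual amide values. It dismissed the amino substituent as remote, apart from a slight energy difference between outset and finish. At the top it pictured N3 pyramidalised, with its lone pair turned away from the carbonyl pi system and the bond stretched toward a single-bond value.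

The zero is the first minimum, in gas-phase electronic energy.

The calculation found a 16.5 kcal/mol barrier. The path began from a single starting conformer. On the barrier the forecaster said 16.0 kcal/mol, which is 0.5 kcal/mol too low. The end lies at 0.9 kcal/mol against the start, which counts as level. C6-N3 is 1.36 Å at the outset, 1.43 Å at the top and 1.35 Å at the finish. On the axis at the transition state the forecaster named 1.44 Å, which is 0.01 Å too long.

The torsions trace the turn. The dihedral angle O5-C6-N3-C2 goes from about 0° at the outset to 70° at the top and to about -170° at the finish. The torsion O5-C6-N3-C1 reads -56° at the top, against about 150° at the outset and about -10° at the finish. The side of O5 is held by C2 at the outset and by C1 at the finish. At the top C2 and C1 straddle the carbonyl plane and lean toward O5. At the outset the total of the bond angles around N3 is 352°, at the top about 335°, at the finish 358°. OrbMol v2 was fitted to ωB97M-V in def2-TZVPD. The neighbouring bonds complete the picture. C6-O5 passes from 1.22 Å at the outset to 1.20 Å at the top and to 1.23 Å at the finish, and C6-C4 goes from 1.50 Å through 1.49 Å at the top to 1.50 Å. A turn about C6-C4 comes with the motion. Only one of the two paths over the top was computed.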